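`O=[CH:8][CH2:11][NH:13][NH:2][NH2:12]>>[H]/[N:2]=[NH+:13]/[CH2-:11].O=[CH:8][NH2:12]` and `[H]/N=[C:14](/C#[N:5])[O:4][CH:3]=[O:9]>>[O+:9]#[C-:3].[NH-][C+:14]([C+]=[NH:5])[O-:4]` are the two cases discussed in this section, called below the first reaction and the second reaction, in that order. They share no molecule. The aim of setting them next to each other is limited. The drawings are read first, one reaction at a time.

The first reaction starts from `O=[CH:8][CH2:11][NH:13][NH:2][NH2:12]`. The molecule is an open chain. At one end stands an aldehyde group with the carbon C8, next to it the methylene carbon C11, and then a run of three nitrogens: N13, N2 and the terminal amino nitrogen N12. Which bonds must change to reach the products as drawn? The amino nitrogen at the other end of the chain is joined to the aldehyde carbon: N12-C8 forms. The aldehyde carbon is cut from its methylene neighbour: C11-C8 breaks. The amino nitrogen is cut from the nitrogen next to it: N2-N12 breaks. One bond forms and two break. The formyl unit and the amino group end as formamide, `O=[CH:8][NH2:12]`. What remains is the three-atom fragment `[H]/[N:2]=[NH+:13]/[CH2-:11]`, in which C11, N13 and N2 keep their sequence. It is drawn with a negative formal charge on C11, a positive one on N13 and a double bond between the two nitrogens. Every labelled atom carries the same count of hydrogens on both sides of the drawing. How high does the saddle point of this fragmentation lie, and how does the answer depend on the kind of energy that is asked for?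

All barriers here stand at ωB97M-V/def2-TZVP on geometries from B3LYP-D3(BJ)/def2-SVP in the gas phase; each barrier is counted from the minimum at the reactant end of the path. Zero-point and thermal terms come from the frequencies at B3LYP-D3(BJ)/def2-SVP, at 298.15 K. The barrier of the first reaction, kind by kind, in kcal/mol: 44.3 (electronic energy), 43.3 (with zero-point energy), 42.6 (enthalpy), 44.2 (free energy, harmonic, 1 atm), 44.1 (free energy, low modes after Grimme, 1 M).

The second reaction starts from `[H]/N=[C:14](/C#[N:5])[O:4][CH:3]=[O:9]`. The carbon C14 bears three groups: an imino group, a cyano group that ends in N5, and, through the oxygen O4, a formyl group made of C3, H3 and O9. Which bonds change here? The formyl hydrogen passes to the cyano nitrogen: C3-H3 breaks and N5-H3 forms. The ester oxygen is cut from the formyl carbon: O4-C3 breaks. Again one bond forms and two break. The atoms C3 and O9 leave as carbon monoxide, `[O+:9]#[C-:3]`, drawn with a triple bond and a formal charge on each atom. The remainder, `[NH-][C+:14]([C+]=[NH:5])[O-:4]`, is drawn with a single bond in place of the imine double bond at C14, and with four formal charges: negative on O4 and on the former imino nitrogen, positive on C14 and on the carbon that links C14 to N5. In it N5 carries the former H3 and is drawn with a double bond to its carbon.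

For the second reaction, in kcal/mol: 48.6 in electronic energy, 43.9 with zero-point energy, 43.8 as an enthalpy, 44.3 as a free energy (harmonic, 1 atm), 44.1 as a free energy (low modes after Grimme, 1 M).

Read off the drawings alone, the two cases have several things in common. Each starts from one neutral, open-chain molecule with a formyl group, and in each the formyl carbon is among the reacting atoms. Each ends in two fragments, one of them a small closed-shell molecule that contains this carbon. They also differ in many respects. In one case the formyl carbon keeps its hydrogen and takes on a nitrogen, and a carbon-carbon and a nitrogen-nitrogen bond are cut. In the other case the formyl carbon gives up both its hydrogen and its ester oxygen. The chains, the heteroatoms and the formal charges of the products are different as well. On which of the points that such a comparison looks at do the two stand apart?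

Set side by side, in the second reaction a hydrogen is among the atoms whose bonds form or break, in the first reaction none is; both start from one molecule and end as more than one. What does the zero-point term do to each barrier? In the calculation, adding zero-point energy moves the second reaction's barrier by -4.7 kcal/mol and the first reaction's by -1.0 kcal/mol: the second reaction's step is the lower by 3.7 kcal/mol. And the step that leads from the enthalpy onward? Here from enthalpy to free energy (harmonic, 1 atm) the first reaction's barrier shifts by +1.6 kcal/mol and the second reaction's by +0.5 kcal/mol; 1.1 kcal/mol lies between the two steps, and the higher one is the first reaction's.

How do the two zero-point steps stand among other computed reactions of their own kind? The first reaction's zero-point step, -1.0 kcal/mol, lies between the first and the last tenth of the 4,051 computed reactions from one molecule with no hydrogen among the atoms whose bonds form or break: median -1.8 kcal/mol, first and last tenth -3.3 kcal/mol and -0.8 kcal/mol. Among the 2,900 computed reactions from one molecule with a hydrogen among the atoms whose bonds form or break the zero-point step has a median of -3.7 kcal/mol and its first and last tenth at -5.5 kcal/mol and -2.6 kcal/mol: the second reaction's, -4.7 kcal/mol, lies between these two tenths.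

The last of the five kinds of energy changes the standard state. From 1 atm to 1 M neither free-energy barrier moves: in each reaction one species becomes one saddle point. What, then, remains of the distance between the two reactions at the end of the sequence? The computed answer is that in electronic energy the second reaction's barrier is the higher by 4.3 kcal/mol; in free energy (low modes after Grimme, 1 M) the two are equal: the gap has closed. How common is this ordering of the zero-point steps among pairs of this kind? As in 82 of 100 pairs of this kind, the reaction with a hydrogen among the atoms whose bonds form or break has the lower zero-point step.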